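What sits on the reacting atoms? In `C[C:1](Cl)=[C:6]=O`, C1 carries a methyl group and a chlorine atom and is doubly bonded to C6, which in turn is doubly bonded to the terminal oxygen. In `[O:3]=[CH:8]C(F)F`, C8 carries a hydrogen and a difluoromethyl group and is doubly bonded to O3.

What has to change on the way to `C[C@@:1]1(Cl)[C:6](=O)[O:3][C@H:8]1C(F)F`? The product is drawn with a four-membered ring. Two bonds form: C1-C8 forms, and C6-O3 forms. C1-C6 drops to a single bond, and C8-O3 drops to a single bond.

That much is drawn. How high does the saddle point between these structures stand, and from where is that height counted? Does one number answer this, or several? And what becomes of the number when the method or the surroundings change?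

A number needs a convention: the level is ωB97M-V/def2-TZVP//B3LYP-D3(BJ)/def2-SVP in the gas phase and the energies are given in electronic energy, unless something else is named; a barrier is counted from the separated molecules. On that footing the calculation finds a barrier of 20.1 kcal/mol in electronic energy above the separated molecules at ωB97M-V/def2-TZVP//B3LYP-D3(BJ)/def2-SVP in the gas phase.

What other starting point does the path offer? The path has a minimum at its reactant end. Taken from that minimum, the same saddle point has a barrier of 23.4 kcal/mol in electronic energy above the complex of the two partners at ωB97M-V/def2-TZVP//B3LYP-D3(BJ)/def2-SVP in the gas phase.

How far apart do the two zeros lie at the level of the geometries? Counted from the complex of the two partners the barrier in electronic energy at B3LYP-D3(BJ)/def2-SVP in the gas phase is 5.4 kcal/mol higher than counted from the separated molecules. Keep basis-set superposition in mind: with a double-zeta basis, partners that sit close use each other's basis functions, so the complex and the saddle point both come out a few kcal/mol too low relative to the separated molecules.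

Now keep the geometries fixed and change the method that evaluates the energy on them. What does each method give? Side by side, the barrier in electronic energy above the separated molecules in the gas phase, always with the saddle point and the minima on both sides as optimised at B3LYP-D3(BJ)/def2-SVP, comes to 16.1 kcal/mol at B3LYP-D3(BJ)/def2-SVP, 14.9 kcal/mol at B3LYP-D3(BJ)/6-31G(d), 18.1 kcal/mol at M06-2X/6-31G(d), 14.8 kcal/mol at PBE0-D3(BJ)/def2-SVP and 20.1 kcal/mol at ωB97M-V/def2-TZVP.

What is each shift against the level of the geometries? For the first of these methods, set against B3LYP-D3(BJ)/def2-SVP, B3LYP-D3(BJ)/6-31G(d)//B3LYP-D3(BJ)/def2-SVP lowers the barrier, counted from the separated molecules, by 1.2 kcal/mol, both in electronic energy in the gas phase. For the second, set against B3LYP-D3(BJ)/def2-SVP, M06-2X/6-31G(d)//B3LYP-D3(BJ)/def2-SVP raises the barrier, counted from the separated molecules, by 1.9 kcal/mol, both in electronic energy in the gas phase. For the third, set against B3LYP-D3(BJ)/def2-SVP, PBE0-D3(BJ)/def2-SVP//B3LYP-D3(BJ)/def2-SVP lowers the barrier, counted from the separated molecules, by 1.4 kcal/mol, both in electronic energy in the gas phase.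

What remains is the surrounding medium. How far does a continuum move the number? In the first model, going from the gas phase to a conductor-like polarizable continuum model of acetonitrile at B3LYP-D3(BJ)/def2-SVP, in electronic energy, moves the barrier, counted from the separated molecules, by 0.6 kcal/mol, which counts as about the same. Keeping that solvent and changing the model, going from the gas phase to the SMD (solvation model based on density) continuum model of acetonitrile at B3LYP-D3(BJ)/def2-SVP, in electronic energy, moves the barrier, counted from the separated molecules, by 0.2 kcal/mol, which counts as about the same. The other solvent comes next: going from the gas phase to a conductor-like polarizable continuum model of toluene at B3LYP-D3(BJ)/def2-SVP, in electronic energy, moves the barrier, counted from the separated molecules, by 0.4 kcal/mol, which counts as about the same. With its second model, going from the gas phase to the SMD (solvation model based on density) continuum model of toluene at B3LYP-D3(BJ)/def2-SVP, in electronic energy, moves the barrier, counted from the separated molecules, by 0.4 kcal/mol, which counts as about the same.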